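What could the forecaster see, and what was hidden from it? It saw the reactant `C[NH:2][CH2:5][C:4]#[C:8]O` and the product `[H]/[O+]=[C-:8]/[C:4]([NH:2]C)=[CH2:5]`, the list of bonds that change, and the question asked. It saw no number.

The drawn structures say this. In the reactant, N2 is bonded to the methylene carbon C5, and C5 is bonded to C4 of the triple bond. In the product, N2 is bonded to C4. The bond N2-C4 forms and C5-N2 breaks. N2, C5 and C4 make a ring of three atoms at the saddle point.

What has to be known to guess a barrier from that? The forecaster reasoned that a linear alkyne carbon would have to bend to accept the nitrogen. It reasoned that the old bond from carbon to nitrogen would be costly to break, since it judged that no leaving-group activation helps it. The forecaster thought that the hydroxyl group could offer only weak help. On the energy of the product, the forecaster argued that a charge-separated form should lie above the neutral reactant. The forecaster concluded that the transition state should therefore be late. The forecaster pictured the nitrogen roughly symmetrically over the two carbons, and it reasoned that the two distances should be similar. It expected the forming bond to be slightly the shorter of the two.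

Now the geometry, which has to be known before anything is said of the energy. The calculation gives 1.46 Å for N2-C4 and 1.89 Å for C5-N2 at the transition state. These distances differ more than the forecaster expected from its roughly symmetric picture. How far has each bond come? A convention is needed for that: the bond orders are of Wiberg's kind, in the IAO basis and the charges are IAO charges, at B3LYP-D3(BJ)/def2-SVP on the data set's geometries. By that count, N2-C4 has made 79% of its change in bond order at the transition state, and C5-N2 has made 51% of its change in bond order. The calculation also gives C8-C4 with a bond order of 1.55 and C5-C4 with a bond order of 1.26.

How high is the saddle point? A word on conventions comes before the answer: energies are given in electronic energy at B3LYP-D3/TZVP in the gas phase, unless something else is named, and a barrier is counted from the reactant as the data set optimised it on its own. The energies are the RGD1 data set's own, at B3LYP-D3/TZVP; the set assigned the saddle point to this reaction with a trained classifier and reports no path followed from it at a DFT level; bond orders and charges are ours, at B3LYP-D3(BJ)/def2-SVP on the data set's geometries. The calculation gives a barrier of 66.0 kcal/mol in electronic energy at B3LYP-D3/TZVP in the gas phase (above the reactant as the data set optimised it on its own). Where does the product stand? The calculation gives a reaction energy of 10.9 kcal/mol in electronic energy at B3LYP-D3/TZVP in the gas phase (between the molecules of the two sides, each as the data set optimised it on its own). For the way back it gives a 55.1 kcal/mol reverse barrier in electronic energy at B3LYP-D3/TZVP in the gas phase (above the product as the data set optimised it on its own).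

What became of each guess? On the position of the saddle point: the blind forecast that the transition state would be late holds: the transition state is late. On the new bond: the blind forecast of 1.90 Å for N2-C4 at the transition state came out 0.44 Å too long. On the old bond: the forecast of 2.05 Å for C5-N2 came out 0.16 Å too long. On the height: the blind forecast of 45.0 kcal/mol for the barrier in electronic energy at B3LYP-D3/TZVP in the gas phase (above the reactant as the data set optimised it on its own) came out 21.0 kcal/mol too low.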